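`[CH2:4]=[N+:7]=[N-:3].CCN(C)[C:9]#[N:8]>>CCN(C)[C:9]1=[N:8][N:3]=[N:7][CH2:4]1`

`COC(=O)[CH:4]=[N+:7]=[N-:3].CCN(C)[C:9]#[N:8]>>CCN(C)[C:9]1=[N:8][N:3]=[N:7][C@@H:4]1C(=O)OC`

As drawn, from left to right, either reaction is a 1,3-dipolar cycloaddition of a diazo compound to a cyano group.

Same in both: the cyano partner, with its cyano group C9-N8 on a nitrogen that also carries an ethyl and a methyl group, and the diazo unit C4, N7, N3, where N7 is drawn with a formal plus charge and N3 with a formal minus charge. In the hydrogen member and the methoxycarbonyl member alike, two bonds form: C4-C9 and N3-N8. No bond breaks. C4-N7 drops to a single bond, and the triple bond C9-N8 ends up as a double bond.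

The one change sits on C4. In the hydrogen member the diazo compound is diazomethane, and C4 carries two hydrogens. In the methoxycarbonyl member it is methyl diazoacetate: one of those hydrogens is replaced by a methoxycarbonyl group, an ester joined through its carbonyl carbon. C4 gains a bond, so this group sits directly on a reacting atom.

Each product has a ring of five atoms, in the order C9, N8, N3, N7, C4, with three nitrogens in a row. The amino nitrogen stays on C9, outside the ring. In the hydrogen member's product C4 is a ring methylene; in the methoxycarbonyl member's product it bears one hydrogen and the ester, and is drawn with one configuration.

Both media use one set of geometries, optimised in the gas phase; the numbers compared are electronic energies at B3LYP-D3(BJ)/def2-SVP; for either member a barrier is the height above the separated molecules; gaps of 1.0 kcal/mol or less are left uncalled.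

In the gas phase the barrier is 18.1 kcal/mol for the hydrogen member and 20.4 kcal/mol for the methoxycarbonyl member: the hydrogen member has the lower barrier, by 2.3 kcal/mol.

In a conductor-like polarizable continuum model of acetonitrile, the hydrogen member has a barrier of 17.9 kcal/mol and the methoxycarbonyl member one of 23.5 kcal/mol: the hydrogen member has the lower barrier, by 5.6 kcal/mol.

With the change of medium the hydrogen member's barrier moves by -0.2 kcal/mol and the methoxycarbonyl member's by +3.1 kcal/mol; with its sign, as the methoxycarbonyl member's barrier less the hydrogen member's, the gap reads +2.3 kcal/mol and then +5.6 kcal/mol: a move of 3.3 kcal/mol.

Over 32 counted pairs, made of 31 reactions of this class, a barrier's move has a median size of 0.9 kcal/mol, a gap's move one of 1.0 kcal/mol, and eight of ten gaps move by no more than 2.3 kcal/mol; among the 23 pairs with a called gap in the gas phase the order is the same in the conductor-like model of acetonitrile for 20, the other way round for none and too close to call for 3; this pair is one of those counted.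

Turning to a further pair of the class, carry the gap over from the gas phase to the conductor-like model of acetonitrile unchanged and allow 2.3 kcal/mol, which covers eight cases of ten; the barriers themselves move no further in this class: 0.9 kcal/mol in the median against 1.0 kcal/mol; how true the continuum model is lies outside these numbers.

With 3.3 kcal/mol, the move of this pair's gap lies beyond the allowance of 2.3 kcal/mol; and the order stands: the lower barrier is the hydrogen member's in the gas phase and in the conductor-like model of acetonitrile.

How often such an estimate holds was counted on some computed cases of the class; for further cases it may hold less often.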